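Look at the ring in `F[C:1]1=[CH:9][C@@H:4](c2ccccc2)[N:5]=[N:8][CH2:6]1`: fluorine sits on C1, the phenyl group sits on C4, and a hydrogen sits on C9, which shares the ring's carbon-carbon double bond with C1. The nitrogens N5 and N8 are joined by a double bond, with C4 on one side and the methylene carbon C6 on the other. The whole change is `F[C:1]1=[CH:9][C@@H:4](c2ccccc2)[N:5]=[N:8][CH2:6]1>>F[C:1](/[CH:9]=[CH:4]/c1ccccc1)=[CH2:6].[N:5]#[N:8]`.

The step drawn here, read from left to right, is a retro-Diels-Alder loss of dinitrogen from a 3,6-dihydropyridazine to a diene.

C4-N5 and C6-N8 break, and the two nitrogens leave as dinitrogen. C4-C9 and C1-C6 rise to double bonds and N5-N8 to a triple bond, while C9-C1 drops to a single bond. The fluorine stays on C1 and the phenyl group stays on C4. How high is the pass on the way there? Does its height change with the kind of energy quoted? And where does the count start?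

Throughout, energies are given in electronic energy at ωB97M-V/def2-TZVP//B3LYP-D3(BJ)/def2-SVP in the gas phase, unless something else is named, and a barrier is counted from the reactant at its lowest located minimum. The loss of dinitrogen from this ring faces a barrier in electronic energy above the reactant at its lowest located minimum at ωB97M-V/def2-TZVP//B3LYP-D3(BJ)/def2-SVP in the gas phase that comes to 10.1 kcal/mol.

Now the vibrations enter, beginning with their zero-point energy. The step shows a barrier in electronic energy with zero-point energy above the reactant at its lowest located minimum at ωB97M-V/def2-TZVP//B3LYP-D3(BJ)/def2-SVP in the gas phase that comes to 8.2 kcal/mol. Enthalpy is the next kind of energy. Here the step shows a barrier in enthalpy above the reactant at its lowest located minimum at ωB97M-V/def2-TZVP//B3LYP-D3(BJ)/def2-SVP in the gas phase that comes to 8.3 kcal/mol. Free energy comes next, with every vibration treated as harmonic. The calculation places here a barrier in free energy (harmonic, 1 atm) above the reactant at its lowest located minimum at ωB97M-V/def2-TZVP//B3LYP-D3(BJ)/def2-SVP in the gas phase that comes to 8.1 kcal/mol.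

The treatment of low modes after Grimme gives each vibration an entropy between that of a harmonic oscillator and that of a free rotor, the softer the vibration the closer to the rotor, while zero-point energy and enthalpy stay harmonic. That treatment brings a barrier in free energy (low modes after Grimme, 1 atm) above the reactant at its lowest located minimum at ωB97M-V/def2-TZVP//B3LYP-D3(BJ)/def2-SVP in the gas phase that comes to 8.0 kcal/mol.

Last comes the change of standard state to a molar concentration. The step shows a barrier in free energy (harmonic, 1 M) above the reactant at its lowest located minimum at ωB97M-V/def2-TZVP//B3LYP-D3(BJ)/def2-SVP in the gas phase that comes to 8.1 kcal/mol. Alongside stands a barrier in free energy (low modes after Grimme, 1 M) above the reactant at its lowest located minimum at ωB97M-V/def2-TZVP//B3LYP-D3(BJ)/def2-SVP in the gas phase that comes to 8.0 kcal/mol.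

From where is all this counted? The barriers so far start from the reactant at its lowest located minimum. The path itself also has a minimum at its reactant end, and that is a starting point of its own. Here the calculation has a barrier in electronic energy above the minimum at the reactant end of the path at ωB97M-V/def2-TZVP//B3LYP-D3(BJ)/def2-SVP in the gas phase that comes to 9.9 kcal/mol.

The step ends at the diene `C=C(F)/C=C/c1ccccc1` and `N#N`. Its energy balance comes out as a reaction energy in electronic energy between the minima at the two ends of the path at ωB97M-V/def2-TZVP//B3LYP-D3(BJ)/def2-SVP in the gas phase that comes to -41.5 kcal/mol. The method used for the geometries has its own figure. That figure is a reaction energy in electronic energy between the minima at the two ends of the path at B3LYP-D3(BJ)/def2-SVP in the gas phase that comes to -39.6 kcal/mol.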